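The ring of atoms in which the bonds change comes from this reaction: `[CH2:1]=[NH+:7][CH2-:9].CO[C:3](C)=[CH2:5]>>CO[C@:3]1(C)[CH2:9][NH:7][CH2:1][CH2:5]1`. As drawn, from left to right, this step is a 1,3-dipolar cycloaddition of an azomethine ylide to an alkene. At the saddle point the reacting atoms C1, N7, C9, C3 and C5 form a ring of five atoms, and the transition state is exo. Endo and exo go by the alkene's methyl group here, and not by its ether group. The azomethine ylide `[CH2:1]=[NH+:7][CH2-:9]` is a chain of three atoms: C1 is a methylene end double-bonded to N7, N7 bears one hydrogen and a formal plus charge, and C9 is a methylene end with a formal minus charge. The alkene `[CH2:5]=[C:3](C)OC` has a methylene end at C5, and C3 bears a methoxy group and a methyl group. C1-C5 forms and C9-C3 forms, while C1-N7 drops to a single bond and C5-C3 drops to a single bond. The product `CO[C@@:3]1(C)[CH2:5][CH2:1][NH:7][CH2:9]1` is a neutral ring of five atoms: N7 is an amine nitrogen with its hydrogen, and C3 is a stereocentre bearing the methoxy group, the methyl group and the new bond to C9. The two barriers told here count from the separated molecules; in this class two molecules meet at the saddle point; all at B3LYP-D3(BJ)/def2-SVP in the gas phase, the geometries and harmonic frequencies too. A barrier with zero-point energy is the electronic barrier plus the change in the energy that vibrations retain at absolute zero. The correction of +1.6 kcal/mol carries this step's electronic barrier, 5.5 kcal/mol, to the barrier with zero-point energy, 7.1 kcal/mol. The class is counted over 170 steps: their median correction is +1.5 kcal/mol, and four in five of them fall between +1.1 kcal/mol and +1.9 kcal/mol; the step told here lies inside that range. Expect a further step's barrier with zero-point energy to be its electronic barrier plus 1.5 kcal/mol, with a margin of 0.4 kcal/mol, as in at least four of five counted steps of the class. On this step the rule predicts 7.0 kcal/mol, the calculation finds 7.1 kcal/mol, 0.1 kcal/mol away, inside the margin.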